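The question is which bonds change in the step `C1CC([C@@H:2]2[C@H:5]3[CH:1]=[CH:7][C@H:3]([CH:4]=[CH:8]3)[CH2:11]2)C1>>[cH:7]1[cH:1][cH:5][cH:8][cH:4][cH:3]1.C1CC([CH:2]=[CH2:11])C1` and how high its barrier is.

The bonds to break are C5-C2 and C3-C11, two in number, and no bond forms between atoms that were unbonded in the reactant. Everything else that has to be made is bond order along links already present. C11-C2 rises to a double bond. C5-C1, C5-C8, C7-C3 and C3-C4 are single bonds as drawn, and each gains double-bond character in the product ring. C1-C7 and C4-C8 are the two double bonds of the reactant, and in the product ring they are ring bonds of the same kind as the other four.

The structure of the reactant shows how these changes belong to one another. It is a bicyclic skeleton with two bridgehead carbons, C5 and C3. Three bridges of two carbons each join them: C1 and C7 with a double bond, C8 and C4 with a double bond, and C2 and C11 with a single bond. C5 carries C1, C8 and C2, while C3 carries C7, C4 and C11. C2 bears the cyclobutyl ring, and C11 is a methylene carbon. The two unsaturated bridges and the two bridgeheads make up a six-membered ring with its double bonds opposite each other.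

Cutting C5-C2 and C3-C11 takes the saturated bridge out of the skeleton as a unit. The six-membered ring is left with six carbons, each bearing one hydrogen, and that is the product `c1ccccc1`. The bridge comes away as the vinyl group of vinylcyclobutane. The cyclobutyl ring and its link to C2 take no part in the change. As drawn, the step is a retro-Diels-Alder reaction in which one molecule gives two.

What remains is the height of this step.

No structure was relaxed in a solvent: each number there rests on single points at the gas-phase geometries and is set against the gas phase; energies are electronic, at B3LYP-D3(BJ)/def2-SVP, the barrier counted from the minimum at the reactant end of the path; 0.5 kcal/mol or less counts as about the same. For this cleavage the calculation finds a barrier of 27.7 kcal/mol in the gas phase. In acetonitrile the conductor-like model lowers the barrier by 0.4 kcal/mol and SMD lowers it by 0.2 kcal/mol: both count as about the same as in the gas phase. In toluene the conductor-like model lowers the barrier by 0.2 kcal/mol and SMD raises it by 0.1 kcal/mol: both count as about the same as in the gas phase. Acetonitrile and toluene leave the barrier about where the other does, 0.2 kcal/mol apart, both in the conductor-like model. Charges are IAO charges. The labelled atoms are the six carbons of the product ring, C1, C7, C3, C4, C8 and C5, plus C2 and C11 of the saturated bridge; at them C5-C2 and C3-C11 break, C11-C2 rises to a double bond, and the six ring bonds change their order. The labelled atoms bear about as much charge, whatever its sign, at the transition state as at the reactant end of the path. Take 100 steps computed alike whose labelled atoms bear about as much charge, signs aside, at the transition state: acetonitrile in the conductor-like model lowers the barrier in 48 of them, leaves it about the same in 35 and raises it in 17; this step is among the 35 with about the same barrier; in SMD acetonitrile leaves this step's barrier about the same. B3LYP-D3(BJ)/def2-SVP puts this step's gas-phase barrier too low: on the same geometries ωB97M-V/def2-TZVP gives 34.7 kcal/mol.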